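I start from what the forecaster could see. It had the two structures, the list of bonds that change, the method and the medium. It had no number from the calculation.

The reactant is `N[C:6](C[CH2:9][CH:7]=O)=[O:5]`. The product is `N[C:6]1([O:5][CH:7]=O)C[CH2:9]1`. I read the changes off the drawing. C9-C7 breaks. C7-O5 forms. C9-C6 forms, and that closes a three-membered carbon ring in the product. C6-O5 drops to a single bond. The product carries an amino group and a formate group on C6. No second molecule takes part.

Now the forecaster's reasoning. The forecaster reasoned that a carbon-carbon single bond would have to be cut with no leaving group and no charge to help. It reasoned that closing the small ring in the same motion should add to the cost. It thought that the geometry could not give good overlap along both new bonds at once. The forecaster argued that the amide nitrogen would support positive character at C6, and that the aldehyde carbon should welcome the oxygen. These helps were expected only to trim the barrier. The new carbon-oxygen contact was expected to be the tighter of the two new contacts, and the carbon-carbon contact into the ring should be the longer one. The forecaster judged that the saddle point would look like neither end.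

I turn to the calculated saddle point. The reacting atoms C6, O5, C7 and C9 form a ring of four atoms there. I take the ring-closing bond as my starting point. The optimised structure has a C9-C6 distance of 2.06 Å at the transition state. On this length, the forecast of 2.25 Å for C9-C6 is 0.19 Å longer than the calculated value. Next the oxygen contact. The same structure shows a C7-O5 distance of 1.49 Å. The forecast of 2.00 Å for C7-O5 is 0.51 Å longer than the calculated value. The bond that is given up stands at a C9-C7 distance of 2.27 Å.

Now the energy, and I need a convention for it: barriers are counted from the minimum at the reactant end of the path; unless something else is named they are given in electronic energy, in the gas phase, at M06-2X/def2-TZVP//B3LYP-D3(BJ)/def2-SVP. With that fixed, the climb comes out as a 74.1 kcal/mol barrier in electronic energy above the minimum at the reactant end of the path at M06-2X/def2-TZVP//B3LYP-D3(BJ)/def2-SVP in the gas phase. For the height, the blind forecast of 62.0 kcal/mol for the barrier in electronic energy above the minimum at the reactant end of the path at M06-2X/def2-TZVP//B3LYP-D3(BJ)/def2-SVP in the gas phase lies 12.1 kcal/mol under the calculated value.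

How far along is the saddle point? I need one more definition here: by bond order is meant the Wiberg bond order in the IAO basis, by charge the IAO charge, at B3LYP-D3(BJ)/def2-SVP. Going bond by bond, C9-C6 has covered 35% of the way to its product bond order at the transition state. Then C7-O5 has covered 71% of the way to its product bond order, and C9-C7 has covered 69% of the way to its product bond order. Over all of them, the three forming and breaking bonds have made 58% of their change in bond order on average. As to where that puts the saddle point on the path, the blind forecast that the transition state would be central holds: this is a central transition state.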